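I start with the drawing: `CC(C)[C:9]#[C:2][CH2:1][O:5][C:8](C)=[CH2:6]>>CC(C)[C:9]([CH2:6][C:8](C)=[O:5])=[C:2]=[CH2:1]`. C9 carries the isopropyl group and is triple-bonded to C2. C2 is joined to the methylene carbon C1, and C1 is joined to O5. O5 sits on C8, which bears a methyl group and a double bond to the methylene end C6. I read the changes off both sides. C6-C9 forms and O5-C1 breaks. C8-O5 rises to a double bond, and C6-C8 drops to a single bond. C1-C2 rises to a double bond. The former alkyne ends as an allene spanning C9, C2 and C1. The step drawn here, read from left to right, is a propargyl Claisen-type [3,3]-sigmatropic rearrangement to an allene.

What height should this have? The forecaster reasoned that no charges would be created and no intermediate would intervene. It expected the barrier to reflect the cost of partly breaking a strong carbon-oxygen sigma bond and of twisting the linear alkyne toward an allene. It reasoned that an alkyne would be slightly stiffer than an alkene here. It thought the methyl group on C8 would help the forming carbonyl. It thought the isopropyl group on C9 would slow attack at that carbon. It judged that these two effects would roughly cancel.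

And the energy of the whole step? The forecaster reasoned that a carbon-oxygen pi bond and a carbon-carbon sigma bond would be gained for a carbon-oxygen sigma bond and a carbon-carbon pi bond. It expected that exchange to be strongly favourable. It thought the change from alkyne to allene would cost a little and that the methyl ketone would add stabilisation. It concluded that the step should run clearly downhill.

Now I commit to a convention. Unless something else is named, barriers are counted from the reactant at its lowest located minimum and given in electronic energy, in the gas phase, at ωB97M-V/def2-TZVP//B3LYP-D3(BJ)/def2-SVP. The calculation gives a 31.7 kcal/mol barrier at ωB97M-V/def2-TZVP//B3LYP-D3(BJ)/def2-SVP in the gas phase, in electronic energy, above the reactant at its lowest located minimum. On the height: the blind forecast of 31.0 kcal/mol for the barrier in electronic energy above the reactant at its lowest located minimum at ωB97M-V/def2-TZVP//B3LYP-D3(BJ)/def2-SVP in the gas phase was 0.7 kcal/mol too low, which counts as a hit.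

Next I ask where the count starts. The path has a minimum of its own at the reactant end. Counted from there, I have a 28.7 kcal/mol barrier at ωB97M-V/def2-TZVP//B3LYP-D3(BJ)/def2-SVP in the gas phase, in electronic energy, above the minimum at the reactant end of the path.

Now I change the level and keep the structures. With the saddle point and the minima on both sides kept as optimised at B3LYP-D3(BJ)/def2-SVP, the barrier in electronic energy above the reactant at its lowest located minimum in the gas phase comes to 27.2 kcal/mol at B3LYP-D3(BJ)/def2-SVP, 31.4 kcal/mol at M06-2X/6-31G(d), 32.7 kcal/mol at ωB97X-D/def2-SVP, 32.3 kcal/mol at ωB97X-D/def2-TZVP and 31.7 kcal/mol at ωB97M-V/def2-TZVP. I measure these against the geometry's own level, one at a time. In electronic energy in the gas phase, the change from B3LYP-D3(BJ)/def2-SVP to M06-2X/6-31G(d)//B3LYP-D3(BJ)/def2-SVP raises the barrier, counted from the reactant at its lowest located minimum, by 4.2 kcal/mol. Then comes the second shift: in electronic energy in the gas phase, the change from B3LYP-D3(BJ)/def2-SVP to ωB97X-D/def2-SVP//B3LYP-D3(BJ)/def2-SVP raises the barrier, counted from the reactant at its lowest located minimum, by 5.5 kcal/mol. The third I take the same way: in electronic energy in the gas phase, the change from B3LYP-D3(BJ)/def2-SVP to ωB97X-D/def2-TZVP//B3LYP-D3(BJ)/def2-SVP raises the barrier, counted from the reactant at its lowest located minimum, by 5.1 kcal/mol.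

Last, I go to where the step leads. The path ends with a reaction energy of -24.3 kcal/mol at ωB97M-V/def2-TZVP//B3LYP-D3(BJ)/def2-SVP in the gas phase, in electronic energy, between the minima at the two ends of the path. The geometry's own level gives a reaction energy of -25.1 kcal/mol at B3LYP-D3(BJ)/def2-SVP in the gas phase, in electronic energy, between the minima at the two ends of the path. I also find a reaction energy of -21.7 kcal/mol at ωB97M-V/def2-TZVP//B3LYP-D3(BJ)/def2-SVP in the gas phase, in electronic energy, between the reactant and the product, each at its lowest located minimum. The blind forecast of -17.0 kcal/mol for the reaction energy in electronic energy between the reactant and the product, each at its lowest located minimum at ωB97M-V/def2-TZVP//B3LYP-D3(BJ)/def2-SVP in the gas phase was 4.7 kcal/mol too high.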